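`C[C:6](=O)[O:7][CH2:8]CN`

Which bonds have to be made and broken among C6, O7, C8 and H8 in `C[C:6](=O)[O:7][CH2:8]CN>>NC[CH:8]=[O:7].C[CH:6]=O`, and what barrier does this step carry? In this step, as in every member of its class, a carbon-hydrogen bond forms, a carbon-hydrogen bond breaks, a carbon-oxygen bond breaks and a carbon-oxygen single bond becomes a double bond; the members are steps that start from one molecule, all from two public data sets and recomputed here. The sorting looks at the changing bonds and at which of them share an atom, at nothing beyond in the molecule; the members hold up to 9 non-hydrogen atoms. By label, C6-H8 forms, C8-H8 breaks, C6-O7 breaks, and C8-O7 rises to a double bond. The reactant `C[C:6](=O)[O:7][CH2:8]CN` is a single molecule, an ester. C6 is its carbonyl carbon and bears a methyl group and the carbonyl oxygen. O7 is the bridging oxygen of the ester, singly bonded to both C6 and C8. C8 is a methylene carbon: H8 is one of its two hydrogens, and its remaining substituent is a second methylene carbon ending in a primary amino group. In the reactant the four reacting atoms make up an open chain, with H8 on C8, C8 on O7 and O7 on C6. At the saddle point, C6, O7, C8 and H8 form a ring of four atoms. Two aldehydes are the products. In the amino aldehyde `NC[CH:8]=[O:7]`, C8 now bears one hydrogen and a double bond to O7. In acetaldehyde, `C[CH:6]=O`, C6 now bears the former H8. One level throughout, B3LYP-D3(BJ)/def2-SVP, gas phase, geometries and harmonic frequencies included; in this class one molecule passes through the saddle point; each barrier is taken from the minimum at the reactant end of the path. Zero-point energy is what a molecule's vibrations keep at absolute zero; a barrier takes in its change from starting point to saddle point. -3.9 kcal/mol: that is the correction of this step, whose barrier is 75.2 kcal/mol in electronic energy and 71.3 kcal/mol with zero-point energy. 63 steps of the class are counted: their median correction is -4.3 kcal/mol, and four of five run from -5.5 kcal/mol to -3.4 kcal/mol; this step's correction lies inside that range. A margin of 1.2 kcal/mol around the electronic barrier less 4.3 kcal/mol took in at least four in five of these steps: keep it for a further step. On this step the rule predicts 70.9 kcal/mol, the calculation finds 71.3 kcal/mol, 0.4 kcal/mol away, inside the margin.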